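`CC[C@:9]1(c2cccc([N+](=O)[O-])c2)[CH2:2][C:6](=O)[O:5]1`

Look at the bonds that have to break, class: C2-C6 and C9-O5. Keep your eye on them throughout. Here is the step as drawn, with the reacting atoms labelled: `CC[C@:9]1(c2cccc([N+](=O)[O-])c2)[CH2:2][C:6](=O)[O:5]1>>CC[C:9](c1cccc([N+](=O)[O-])c1)=[CH2:2].O=[C:6]=[O:5]`. The step drawn here, read from left to right, is a loss of carbon dioxide from a beta-lactone ([2+2] cycloreversion to an alkene).

Now read the left-hand structure with me. The reactant holds a four-membered ring. Walk round it and you meet C9, C2, C6 and O5, and O5 is bonded back to C9. C9 bears the ethyl group and the nitrophenyl group. C2 is a methylene carbon. C6 is the carbonyl carbon of the lactone, and it is bonded to O5 as well.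

Now the right-hand side, where two molecules stand. C2 and C9 are the ends of the alkene, with the ethyl and nitrophenyl groups still on C9, and C2-C9 rises to a double bond. C6 and O5 leave as carbon dioxide, and O5-C6 rises to a double bond. You can see from the labels how the ring divides: C2 and C9 go to one molecule, C6 and O5 to the other. Nothing is drawn differently in the nitrophenyl group or the ethyl group. All the drawn changes lie in the ring.

Before we walk the path, two conventions. You will need them for everything that comes next. Throughout, barriers are counted from the minimum at the reactant end of the path; unless something else is named they are given in electronic energy, in the gas phase, at B3LYP-D3(BJ)/def2-SVP. For the bonds, the charges are IAO charges and the bond orders are of Wiberg's kind, in the IAO basis.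

Take C9-O5 and C2-C6 and read their lengths. In the calculation, at 3% of the stretch of the path in which the bonds change the electronic energy at B3LYP-D3(BJ)/def2-SVP in the gas phase is 9.3 kcal/mol above the minimum at the reactant end of the path, with C2-C6 at 1.52 Å (bond order 0.94), C9-O5 at 1.67 Å (0.78). The path runs in one stage.

C2-C6 and C9-O5 share no atom. Do they change together or one after the other? Along the path C2-C6 lags behind C9-O5. Where on the path does each of them reach its midpoint? C9-O5 is half changed at 38% of the stretch of the path in which the bonds change, and C2-C6 is half changed at 62% of that stretch.

Where does the transition state lie? The transition state lies at 55% of that stretch, and judged by how far the bond changes have come, the transition state is central. Which of the two breaking bonds has come further there? C9-O5 is further along than C2-C6 at the transition state.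

Now read C9-O5 and C2-C6 at that saddle point. In the computed structure, at 55% of the stretch of the path in which the bonds change the electronic energy at B3LYP-D3(BJ)/def2-SVP in the gas phase is 33.3 kcal/mol above the minimum at the reactant end of the path, with C2-C6 at 1.74 Å (bond order 0.61), C9-O5 at 2.21 Å (0.16). Note that the point at 55% of that stretch is not the path's end: its energy stands 47.0 kcal/mol above the minimum at the product end of the path. The step has a reaction energy of -13.7 kcal/mol in electronic energy between the minima at the two ends of the path at B3LYP-D3(BJ)/def2-SVP in the gas phase.

How high is the barrier for this step? The calculation gives a 33.3 kcal/mol barrier in electronic energy above the minimum at the reactant end of the path at B3LYP-D3(BJ)/def2-SVP in the gas phase. Beside it stands a 38.9 kcal/mol barrier in electronic energy above the minimum at the reactant end of the path at ωB97M-V/def2-TZVP//B3LYP-D3(BJ)/def2-SVP in the gas phase.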